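I start with what is drawn. The diene is `C=C/C=C/C`, with labels `C/[CH:5]=[CH:3]/[CH:4]=[CH2:1]`. C5 carries a methyl group. C1 is a plain methylene end. C3 and C4 sit between them. The other molecule is `O=C1C=CCO1`, with labels `O=C1OC[CH:9]=[CH:8]1`. It is a ring of five atoms, a lactone. C8 stands next to the carbonyl carbon. C9 stands next to the ring methylene group, which is bonded to the ring oxygen.

Now the product, `C[C@@H:5]1[CH:3]=[CH:4][CH2:1][C@H:8]2C(=O)OC[C@@H:9]12`. I go through the bonds. C1-C8 forms. C5-C9 forms. That makes two new bonds. C4-C3 rises to a double bond. C1-C4 drops to a single bond. C3-C5 drops to a single bond. C8-C9 drops to a single bond. So the methylene end meets the carbon beside the carbonyl group, and the methyl-bearing end meets the carbon beside the ring methylene group. A new carbocycle closes onto the lactone.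

At the saddle point the reacting atoms form a ring of six atoms, and the approach is exo. I take that as given and move on.

What do I want to know? How high is the barrier? What does the reaction energy come to? And how far does the number differ when other levels are put on these same optimised structures?

I need a convention before any energy: barriers are counted from the separated molecules; unless something else is named they are given in electronic energy, in the gas phase, at B3LYP-D3(BJ)/def2-SVP.

The geometry's own level comes up for this step with a 14.4 kcal/mol barrier in electronic energy above the separated molecules at B3LYP-D3(BJ)/def2-SVP in the gas phase. For the two sides I get a reaction energy in electronic energy between the separate, relaxed molecules of the two sides at B3LYP-D3(BJ)/def2-SVP in the gas phase that comes to -41.6 kcal/mol.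

Next I keep the same functional name and take the other basis set. The result is a 14.1 kcal/mol barrier in electronic energy above the separated molecules at B3LYP-D3(BJ)/6-31G(d)//B3LYP-D3(BJ)/def2-SVP in the gas phase. As for the shift, set against B3LYP-D3(BJ)/def2-SVP, B3LYP-D3(BJ)/6-31G(d)//B3LYP-D3(BJ)/def2-SVP moves the barrier, counted from the separated molecules, by 0.4 kcal/mol, which counts as about the same, both in electronic energy in the gas phase. The two sides are separated by a reaction energy in electronic energy between the separate, relaxed molecules of the two sides at B3LYP-D3(BJ)/6-31G(d)//B3LYP-D3(BJ)/def2-SVP in the gas phase that comes to -40.9 kcal/mol.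

Now another level. Here I find a 19.8 kcal/mol barrier in electronic energy above the separated molecules at M06-2X/def2-TZVP//B3LYP-D3(BJ)/def2-SVP in the gas phase. Set against B3LYP-D3(BJ)/def2-SVP, M06-2X/def2-TZVP//B3LYP-D3(BJ)/def2-SVP raises the barrier, counted from the separated molecules, by 5.3 kcal/mol, both in electronic energy in the gas phase. Beside it stands a reaction energy in electronic energy between the separate, relaxed molecules of the two sides at M06-2X/def2-TZVP//B3LYP-D3(BJ)/def2-SVP in the gas phase that comes to -39.8 kcal/mol.

One level is left. The computed value is a 20.7 kcal/mol barrier in electronic energy above the separated molecules at ωB97M-V/def2-TZVP//B3LYP-D3(BJ)/def2-SVP in the gas phase. With it comes a reaction energy in electronic energy between the separate, relaxed molecules of the two sides at ωB97M-V/def2-TZVP//B3LYP-D3(BJ)/def2-SVP in the gas phase that comes to -42.3 kcal/mol. Set against B3LYP-D3(BJ)/def2-SVP, ωB97M-V/def2-TZVP//B3LYP-D3(BJ)/def2-SVP raises the barrier, counted from the separated molecules, by 6.2 kcal/mol, both in electronic energy in the gas phase.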